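Here is what is drawn: `CC(=O)N[C@H]1[C@H](OC(C)C)C=C(C(=O)O)C[C@@H]1[CH:8]=[CH2:3].Fc1ccc([C:4]#[N+:5][O-:2])cc1>>CC(=O)N[C@H]1[C@H](OC(C)C)C=C(C(=O)O)C[C@@H]1[C@H:8]1[CH2:3][C:4](c2ccc(F)cc2)=[N:5][O:2]1`. The substrate is a six-membered carbocycle with an acetamide nitrogen on one ring carbon, an isopropyl ether on the next, and a carboxylic acid on its one ring double bond. The vinyl group sits on the ring carbon on the other side of the acetamide carbon. Its terminal carbon is C3 and its inner carbon is C8. The fluorophenyl nitrile oxide carries its para-fluorophenyl ring on C4. C4 is triple-bonded to N5, and N5 is bonded to O2, which bears the negative charge.

Read left to right, the step is a cycloaddition of a nitrile oxide to a terminal alkene.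

On the right-hand side C3-C4 and C8-O2 are new bonds. C3-C8 becomes single, and C4-N5 is drawn as a double bond. The product thus carries a new five-membered ring, holding one oxygen and one nitrogen, on the six-membered ring. The acid and the ether are untouched. How high is the barrier, and how long are the two new bonds at the saddle point?

The forecaster saw the structures, the bonds that change, the method and the questions, and no number. The forecaster reasoned that the nitrile oxide must bend at C4 and N5 to reach the transition state. It reasoned that this bending would be the main cost. The forecaster expected the ring closure to give off plenty of energy and the transition state to be fairly early. The forecaster expected contact between the amide or acid hydrogen and the dipole oxygen to hold the partners together. It expected some of that hold to be lost at the saddle point, and that loss should raise the barrier. The forecaster reasoned that C3-C4 should run ahead, given an open terminal carbon at C3 and a larger orbital coefficient at C4. It expected the ring substituent on C8 to cost something at the oxygen end, and C8-O2 should be the longer of the two.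

Now the calculation.

OrbMol v2 (a neural network potential) yielded both energies and geometries. The potential was fitted to ωB97M-V/def2-TZVPD. A small network trained on similar steps at the potential's target DFT level corrected geometries and energies alike.

Barriers are counted from the complex of both partners, as gas-phase electronic energy.

The calculation gives a 21.6 kcal/mol barrier for this step. The blind guess of 14.0 kcal/mol for the barrier ended up 7.6 kcal/mol too low. For the step as a whole there is an energy of reaction of -42.0 kcal/mol from the first minimum to the last. Just one starting conformer and arrangement of the partners was followed.

GFN2-xTB yielded charges and Wiberg bond orders. The transition state carries C3-C4 with a bond order of 0.28 at the saddle and C8-O2 with a bond order of 0.18. The same structure has C3-C8 with a bond order of 1.68, C4-N5 with a bond order of 2.06 and N5-O2 with a bond order of 1.35. The substrate has given up electron density at the saddle point, and the fluorophenyl nitrile oxide has taken up electron density at the saddle point.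

The ring of the product has C3-C4 measuring 1.51 Å in the path's last minimum and a C8-O2 distance of 1.45 Å at the path's end. The saddle point has C3-C4 of length 2.16 Å. The guess of 2.24 Å for C3-C4 turned out 0.08 Å too long. On the oxygen side the same structure has C8-O2 measuring 2.32 Å at the saddle point. The forecast of 2.42 Å for C8-O2 came out 0.10 Å too long. Not drawn is a hydrogen bond at the start and at the transition state, from a hydrogen on nitrogen of the substrate to O2.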